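Student: How do I think through the ring closure between these two molecules, and what does it cost?

Tutor: Let us name the players and look at their frontier orbitals. In this step partner A is `N#CC[N:8]=[N+:1]=[N-:9]`, which bears N1, N8 and N9, and partner B is `[CH:3]#[C:5]B(OC)OC`, which bears C3 and C5. Which of them hands electrons to the other? The orbital energies are the place to begin: the computed levels include the HOMO of partner A at -7.9 eV at B3LYP-D3(BJ)/def2-SVP and the LUMO of partner B at -0.4 eV at B3LYP-D3(BJ)/def2-SVP. Going the opposite way, we pair the HOMO of partner B at -7.7 eV at B3LYP-D3(BJ)/def2-SVP with the LUMO of partner A at -1.6 eV at B3LYP-D3(BJ)/def2-SVP. Set side by side, the gap from the HOMO of partner A to the LUMO of partner B at B3LYP-D3(BJ)/def2-SVP, 7.5 eV, is larger than the gap from the HOMO of partner B to the LUMO of partner A at B3LYP-D3(BJ)/def2-SVP, 6.1 eV.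

Does charge actually move in that sense when the two meet? To talk about charges and bond orders we need a convention: the bond orders are of Wiberg's kind, in the IAO basis and the charges are IAO charges, at B3LYP-D3(BJ)/def2-SVP. With that settled, partner B has given up 0.05 e of charge at the transition state.

Now read the drawn structures. Partner A is a chain of three nitrogen atoms, N8, N1 and N9, and N8 carries a methylene group with a cyano group on it. Partner B is a triple bond between C5 and C3. C5 holds the boron atom with its two methoxy groups, and C3 holds a hydrogen atom. In the product a five-membered ring appears. For that, N8-C5 forms and N9-C3 forms, which puts the boron group next to the substituted nitrogen. The triple bond of partner B is drawn as a ring double bond in the product.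

How close have the ends come at the saddle point? In the optimised structure, N9-C3 at the transition state, 2.00 Å, is shorter than N8-C5, 2.30 Å. For reference, the finished ring has an N8-C5 distance of 1.37 Å at the product end of the path and an N9-C3 distance of 1.36 Å. What do the bond orders say about the same two contacts? Here the bond order of N9-C3 at the transition state, 0.39, is larger than that of N8-C5, 0.22. And how much of the way to the product is that? By this count, the two forming bonds have made 23% of their change in bond order on average at the transition state. The old multiple bonds can be asked the same thing: the structure keeps a C5-C3 bond order of 2.48 and an N1-N9 bond order of 2.05.

Where does that place the transition state between the two ends? The calculation's verdict is that the saddle point is early. Is there any pause between the bond changes? According to the computed path, along the path the bonds change in one stage.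

Only now the energies, and a word on how they are counted: what follows is electronic energy at ωB97X-D/def2-TZVP on geometries from B3LYP-D3(BJ)/def2-SVP in the gas phase wherever nothing else is named, with each barrier counted from the complex of the two partners. The climb to the saddle point comes out as a 22.6 kcal/mol barrier in electronic energy above the complex of the two partners at ωB97X-D/def2-TZVP//B3LYP-D3(BJ)/def2-SVP in the gas phase. Where does the step end? Closing the ring comes with a reaction energy of -68.3 kcal/mol in electronic energy between the minima at the two ends of the path at ωB97X-D/def2-TZVP//B3LYP-D3(BJ)/def2-SVP in the gas phase.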